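The forecaster could see the two drawn structures, the list of bonds that change, and the level and medium of the calculation; it could see no geometry of the saddle point and no energy. The reactant is `[H]/N=[CH:8]/[C:9](N)(O)[CH:5]=O` and the product is `[H]/N=[CH:8]/[C:5](=O)[CH:9](N)O`. In the reactant C9 carries an amino group, a hydroxyl group, the imine carbon C8 and the formyl carbon C5, and H5 stands on C5. In the product C5 is bonded to both C8 and C9, and the former H5 stands on C9. Between the two pictures C9-H5 forms and C5-C8 forms, while C5-H5 breaks and C9-C8 breaks. The reacting atoms make up a ring of four atoms at the transition state.

The forecaster pictured a carbon fragment and a hydride that exchange places within this four-membered arrangement. It reasoned that a thermal shift of this kind would lack a favourable orbital arrangement and would demand the reorganisation of all four bonds together. The forecaster argued that the amino and hydroxyl groups on C9 could support cationic character there, and it thought that the carbonyl oxygen and the imine nitrogen could take up charge. Such help was expected to bring the barrier down without removing the cost of the four-centre geometry. The forecaster judged that the product would be only somewhat more stable than the reactant, so it expected a central transition state. The migrating hydrogen should then stand about equally distant from C5 and C9, and the C9-C8 bond should be stretched but not yet severed.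

The geometry comes next. The calculation gives C9-H5 at 2.11 Å and C5-C8 at 1.56 Å and C5-H5 at 1.14 Å and C9-C8 at 2.45 Å at the transition state. The migrating hydrogen thus stands much closer to C5 than to C9, whereas the forecaster had expected about equal distances. For what follows on the bonds, the bond orders are of Wiberg's kind, in the IAO basis and the charges are IAO charges, at B3LYP-D3(BJ)/def2-SVP on the data set's geometries. On the two bonds that form, the bond order of C5-C8 at the transition state, 0.88, is larger than that of C9-H5, 0.02. On the two bonds that break, the bond order of C9-C8 at the transition state, 0.03, is smaller than that of C5-H5, 0.83. Expressed as shares of each bond's change, C5-C8 has made 92% of its change in bond order at the transition state, and C9-C8 has made 97% of its change in bond order. For the two bonds to hydrogen, C5-H5 has made 7% of its change in bond order, and C9-H5 has made 2% of its change in bond order. Over the whole set, on average the four forming and breaking bonds stand at 49% of their change in bond order. The calculation also gives a synchronicity of 0.39 at the transition state. At the carbon that bears the two heteroatom groups it finds C9 with a charge of 0.44 e at the transition state.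

For the energies a convention is needed: barriers are counted from the reactant as the data set optimised it on its own; unless something else is named they are given in electronic energy, in the gas phase, at B3LYP-D3/TZVP. The energies are the RGD1 data set's own, at B3LYP-D3/TZVP; the set assigned the saddle point to this reaction with a trained classifier and reports no path followed from it at a DFT level; bond orders and charges are ours, at B3LYP-D3(BJ)/def2-SVP on the data set's geometries. The calculation gives a barrier of 43.0 kcal/mol in electronic energy at B3LYP-D3/TZVP in the gas phase (above the reactant as the data set optimised it on its own). Between the two sides it gives a reaction energy of -1.9 kcal/mol in electronic energy at B3LYP-D3/TZVP in the gas phase (between the molecules of the two sides, each as the data set optimised it on its own). For the back reaction it gives a reverse barrier of 44.9 kcal/mol in electronic energy at B3LYP-D3/TZVP in the gas phase (above the product as the data set optimised it on its own).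

The verdicts can now be taken item by item. On the height: the blind forecast of 50.0 kcal/mol for the barrier in electronic energy at B3LYP-D3/TZVP in the gas phase (above the reactant as the data set optimised it on its own) came out 7.0 kcal/mol too high. On the position of the saddle point: the blind forecast that the transition state would be central holds: the saddle point is central. On the bond to hydrogen that breaks: the blind forecast of 1.35 Å for C5-H5 at the transition state came out 0.21 Å too long. On the carbon-carbon bond that breaks: the forecast of 1.95 Å for C9-C8 came out 0.50 Å too short.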